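Bonds to make and break in `C1CC([C:2](=[O:7])[SiH3:9])C1>>C1CC([C:2][O:7][SiH3:9])C1`: Si9-O7 forms, Si9-C2 breaks.

The step drawn here, read from left to right, is a 1,2-shift of silicon from carbon to oxygen in an acylsilane.

The left side is `[O:7]=[C:2]([SiH3:9])C1CCC1`, a single neutral molecule with no formal charge on any atom. C2 is its carbonyl carbon and has three neighbours: O7 by a double bond, Si9 by a single bond, and one carbon of a four-membered ring by a single bond. There is no hydrogen on C2. O7 is terminal, bonded to C2 alone. Si9 carries three hydrogens, and C2 is its one neighbour other than hydrogen. The ring is all carbon: three methylene carbons and one methine carbon, and the methine carbon is the one bearing C2. The molecule has no other substituent, and the ring atoms carry no labels in the drawing.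

Now the changes. Si9-C2 breaks, so the silyl group parts from the carbonyl carbon. Si9-O7 forms at the oxygen that was terminal. C2-O7 drops to a single bond. The three hydrogens on silicon, the bond from C2 to the ring and every ring bond are drawn the same on both sides.

The right side, `[SiH3:9][O:7][C:2]C1CCC1`, is an isomer of the left, again neutral. Its new link is the silicon-oxygen bond: O7 now bears C2 and Si9, Si9 bears O7 and its three hydrogens, and C2 has two neighbours, O7 and the methine carbon, which makes it a carbene carbon as drawn.

Both barriers count from the reactant at its lowest located minimum, at B3LYP-D3(BJ)/def2-SVP in the gas phase, with geometries and harmonic frequencies of that level; in this class one molecule passes through the saddle point.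

Vibrations keep half a quantum each even at absolute zero: the zero-point energy; its change on the way to the saddle point goes into the barrier.

This reaction's barrier: 37.0 kcal/mol in electronic energy, 36.7 kcal/mol with zero-point energy; the correction is -0.3 kcal/mol.

81 reactions counted for the class: a median correction of -0.7 kcal/mol, four in five between -1.1 kcal/mol and -0.4 kcal/mol.

A margin of 0.4 kcal/mol around the electronic barrier less 0.7 kcal/mol took in at least four in five of these reactions: keep it for a further reaction.

For this reaction the median correction gives 36.3 kcal/mol, the computed barrier 36.7 kcal/mol: a gap of 0.4 kcal/mol, inside the margin. This step's electronic barrier is better taken from ωB97M-V/def2-TZVP, which on the same geometries gives 29.7 kcal/mol.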